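`C[C:2]#[N+:3][O-:6].C1C[C:8](=[O:7])C1`

Five reacting atoms make up the ring at the saddle point of this step, C2, N3, O6, C8 and O7, and the reaction as drawn is `C[C:2]#[N+:3][O-:6].C1C[C:8](=[O:7])C1>>C[C:2]1=[N:3][O:6][C:8]2(CCC2)[O:7]1`. On the left stand two molecules: acetonitrile oxide, `CC#[N+][O-]`, and cyclobutanone, `O=C1CCC1`. On the right stands a single molecule, `CC1=NOC2(CCC2)O1`. As drawn, from left to right, this step is a 1,3-dipolar cycloaddition of a nitrile oxide to a carbonyl group.

Take the nitrile oxide. It is a short chain of three heavy atoms, C2, N3 and O6, with a methyl group on C2 as the one substituent of that chain. C2 is drawn with a triple bond to N3, and the formal charges sit next to each other, plus on N3 and minus on O6. The other end of the dipole, O6, has N3 as its one neighbour.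

Now the ketone. C8 is the carbonyl carbon, doubly bonded to O7, and it is also a member of a four-membered ring. Two methylene groups flank C8 directly, and a third closes the ring on the side opposite. O7 has C8 as its one neighbour and carries nothing else.

Between the two sides, two new bonds appear. C2-O7 forms, joining the carbon of the nitrile oxide to the ketone oxygen. In the same step O6-C8 forms, joining the oxygen of the nitrile oxide to the carbonyl carbon. C2-N3 goes from the triple bond as drawn to a double bond, and O7-C8 drops to a single bond. No bond breaks outright, and the formal charges are gone from the drawn product.

The new ring of the product has five members: a carbon bearing the methyl group, a nitrogen, two oxygens and a carbon bearing both oxygens. That last carbon, C8, now has four neighbours where it had three, and it is shared with the four-membered ring, which stays whole. C2 keeps its methyl group and now has three neighbours.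

At B3LYP-D3(BJ)/def2-SVP in the gas phase: electronic energies, counted from the complex of the two partners; a bond's progress is the share made of its change in Wiberg bond order between the path's two ends. The step has a barrier of 19.5 kcal/mol and a reaction energy of -23.6 kcal/mol. The saddle point has C2-O7 at 1.94 Å (bond order 0.32) and O6-C8 at 2.12 Å (bond order 0.30). On the mean the two forming bonds have come 31% of their way at the saddle point; the 50 steps of its class computed alike show a median of 30%, eight of ten between 27% and 31%: this step lies at the upper edge of that span, within a point of its end. Halved at the median of their reaction energies, -28.4 kcal/mol, these steps show a median of 29% at the saddle points of the more downhill half and of 31% in the other half: in this class the bonds have come less far at the saddle points of the more downhill steps; this step is of the less downhill half. Beside two other classes computed alike, from the most downhill on, each with its median reaction energy and the median of how far the bonds have come at its saddle points: 154 steps of the kind a 1,3-dipolar cycloaddition of an azide to an alkyne: -66.5 kcal/mol, 22%; this step's own class, 50 steps: -28.4 kcal/mol, 30%; 210 steps of the kind an electrocyclic ring opening of a cyclobutene: -9.5 kcal/mol, 45%. On a next step of this step's class allow for 3 points to either side of the class's median: eight of ten or more of its steps lie within that; less far the more downhill that next step is. This step's reaction energy is better taken from ωB97M-V/def2-TZVP, which on the same geometries gives -32.1 kcal/mol. At ωB97M-V/def2-TZVP the median reaction energy for this step's class would be about -38 kcal/mol in place of -28.4 kcal/mol.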